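I begin at the reactant end of the path and read the structures. The step as drawn is `CC(=O)N(C)[C@]1(C)C[C@@H:4]2[N:2]=[N:3][C@H:7]1[CH:1]=[N:5]2>>CC(=O)N(C)[C@]1(C)C[CH:4]=[N:5][CH:1]=[CH:7]1.[N:3]#[N:2]`. The step drawn here, read from left to right, is a retro-Diels-Alder loss of dinitrogen from the bicyclic adduct of an azine and an alkene.

I take the left side. C4 and C7 are the two bridgeheads. Three bridges of two atoms each join them. One bridge is N2 and N3, linked by a double bond. One bridge is N5 and C1, also linked by a double bond, with N5 on C4 and C1 on C7. The third bridge is a methylene on C4 and a quaternary carbon on C7. That quaternary carbon carries a methyl group and an amide nitrogen, and the nitrogen bears a methyl and an acetyl group.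

Now the right side. I walk round the new ring: C4, N5, C1, C7, the quaternary carbon, the methylene, back to C4. That makes six ring atoms. Beside the ring stands dinitrogen.

I commit to the bond changes. C7-N3 breaks. N2-C4 breaks. N3-N2 rises to a triple bond. C7-C1 rises to a double bond. C4-N5 rises to a double bond. N5-C1 drops to a single bond. The amide group and the methylene keep their bonds in the drawing.

I need two conventions now. For the energies, barriers are counted from the minimum at the reactant end of the path; unless something else is named they are given in electronic energy, in the gas phase, at B3LYP-D3(BJ)/def2-SVP. For the bonds, bond orders are Wiberg bond orders in the IAO basis and charges are IAO charges.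

I put my eye on C7 and N3, then on N2 and C4. In the calculation, 1% into the stretch of the path in which the bonds change, the electronic energy at B3LYP-D3(BJ)/def2-SVP in the gas phase stands at 1.4 kcal/mol above the minimum at the reactant end of the path; C7-N3 is 1.58 Å long (bond order 0.88), N2-C4 is 1.54 Å long (0.89).

Where does the transition state lie? The transition state comes at 27% of the stretch of the path in which the bonds change. How high does it stand? The climb comes out as an 8.1 kcal/mol barrier in electronic energy above the minimum at the reactant end of the path at B3LYP-D3(BJ)/def2-SVP in the gas phase. Beside it I set an 11.3 kcal/mol barrier in electronic energy above the minimum at the reactant end of the path at ωB97M-V/def2-TZVP//B3LYP-D3(BJ)/def2-SVP in the gas phase.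

How far have the two breaking bonds changed there? The two breaking bonds have made 39% of their change in bond order at the transition state, on average: by that measure (under 40% early, over 60% late) it is early; where it lies on the way, in per cent of the stretch, is another measure. The path has a single stage.

I go on along the path and look at C7-N3 and N2-C4 once more. By the calculation, 98% into the stretch of the path in which the bonds change, the electronic energy at B3LYP-D3(BJ)/def2-SVP in the gas phase stands at 19.9 kcal/mol below the minimum at the reactant end of the path; C7-N3 is 2.51 Å long (bond order 0.05), N2-C4 is 2.50 Å long (0.05). The point at 98% of that stretch is not the path's end: its energy stands 12.2 kcal/mol above the minimum at the product end of the path. The calculation finds a reaction energy of -32.1 kcal/mol in electronic energy between the minima at the two ends of the path at B3LYP-D3(BJ)/def2-SVP in the gas phase.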